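Amino groups stand on both alkene carbons of the step drawn as `C/[C:3](N)=[C:2](/N)C[NH:6][C:7]#N>>C[C@:3](N)([C:7]#N)[C@@:2]1(N)C[NH:6]1`: C3 carries a methyl group beside its amino group, and C2 carries a methylene group that links it to N6. The steps classed with this one are steps that start from one molecule, taken from two public data sets and computed anew; they share one pattern of bonds with it: a carbon-carbon bond forms, a carbon-nitrogen bond forms, a carbon-nitrogen bond breaks and a carbon-carbon double bond becomes a single bond. The sorting looks at the changing bonds and at which of them share an atom, at nothing beyond in the molecule; the members hold up to 10 non-hydrogen atoms. The reactant is an open chain in which N6 bears one hydrogen, the methylene group and a cyano group whose carbon is C7. One molecule enters and one leaves, with the same atoms in each, so the step is an isomerisation. N6-C7 breaks, C3-C7 forms and N6-C2 forms, and C2-C3 drops to a single bond. At the saddle point the reacting atoms C2, C3, C7 and N6 form a ring of four atoms. New in the product is a three-membered ring of C2, N6 and the methylene carbon. C3 now bears the cyano group, the methyl group, an amino group and C2, while C2 bears an amino group, C3 and its two ring neighbours; both carbons are drawn as stereocentres with a defined configuration. Barriers from the minimum at the reactant end of the path, in electronic energy, in the gas phase, on geometries optimised at B3LYP-D3(BJ)/def2-SVP. 58.6 kcal/mol at B3LYP/def2-SVP, 57.4 kcal/mol at B3LYP-D3(BJ)/def2-SVP: this step's barrier moves by -1.2 kcal/mol between the two. Eight of ten of the 182 steps of its class computed alike show a move between -1.8 kcal/mol and +0.2 kcal/mol, with a median of -0.7 kcal/mol: this step lies inside that span. A median move of -0.7 kcal/mol is less than the scatter around it: the allowance counts for more than the median; the barrier at B3LYP-D3(BJ)/def2-SVP of a next step computed alike is estimated by its barrier at B3LYP/def2-SVP with the class's median added, give or take 1.1 kcal/mol: eight of ten or more of the counted steps lay inside. With nothing added this step's barriers at B3LYP/def2-SVP and at B3LYP-D3(BJ)/def2-SVP lie 1.2 kcal/mol apart; the sum with the median, 57.9 kcal/mol, is 0.5 kcal/mol off, within the allowance. The 182 steps counted include this step.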